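`C/[CH:3]=[CH:6]/[CH2:9][CH2:2]/[CH:7]=[CH:1]/C(F)F>>C[C@@H:3]([CH:6]=[CH2:9])[C@@H:1](C(F)F)[CH:7]=[CH2:2]`

`C/[CH:3]=[CH:6]/[CH2:9][CH2:2]/[CH:7]=[CH:1]/C(N)=O>>C[C@@H:3]([CH:6]=[CH2:9])[C@@H:1](C(N)=O)[CH:7]=[CH2:2]`

Read from left to right, both reactions drawn here are of one class: each is a Cope rearrangement.

The single change between the two structures is the group on C1: a difluoromethyl group in the difluoromethyl member, and a carbamoyl group, with its carbonyl carbon bonded to C1, in the carbamoyl member. The rest of the two molecules is identical. Each reactant is an open carbon chain with two double bonds, C3-C6 and C7-C1, both drawn trans and separated by the methylene carbons C9 and C2. A methyl group stands on C3, at one end of this six-carbon stretch, and the varied group stands on C1, at the other end. In both reactions the same bonds change. C3-C1 forms, joining the two ends, and C9-C2 breaks. C3-C6 drops to a single bond, as does C7-C1, while C6-C9 and C2-C7 each rise to a double bond. The changed group sits directly on an atom that gains a bond. Each product is an open chain in which C3 and C1 are neighbouring stereocentres. C3 bears the methyl group and a vinyl group made of C6 and C9; C1 bears the varied group and a vinyl group made of C7 and C2.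

For either member a barrier is the height above the reactant at its lowest located minimum; no structure is optimised anew for either level: the geometries are those of B3LYP-D3(BJ)/def2-SVP; every barrier below is an electronic energy in the gas phase; at 1.0 kcal/mol or less a gap counts as too close to call.

At B3LYP-D3(BJ)/def2-SVP the calculation gives 33.2 kcal/mol for the difluoromethyl member and 32.1 kcal/mol for the carbamoyl member; between the two lies a gap of 1.1 kcal/mol, the carbamoyl member being the lower.

The difluoromethyl member's barrier stands at 34.0 kcal/mol and the carbamoyl member's at 32.3 kcal/mol at B3LYP-D3(BJ)/def2-TZVP; between the two lies a gap of 1.7 kcal/mol, the carbamoyl member being the lower.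

Between B3LYP-D3(BJ)/def2-SVP and B3LYP-D3(BJ)/def2-TZVP the two barriers move by +0.8 kcal/mol (the difluoromethyl member) and +0.2 kcal/mol (the carbamoyl member); the gap, the carbamoyl member's barrier less the difluoromethyl member's, goes from -1.1 kcal/mol to -1.7 kcal/mol: a move of 0.6 kcal/mol.

With 249 pairs of 192 reactions of this class counted, a barrier's move has a median size of 0.4 kcal/mol, a gap's move one of 0.3 kcal/mol, and eight of ten gaps move by no more than 0.6 kcal/mol; among the 150 pairs with a called gap at B3LYP-D3(BJ)/def2-SVP the order is the same at B3LYP-D3(BJ)/def2-TZVP for 140, the other way round for none and too close to call for 10; this pair is among those counted.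

With a further pair of the class in view, what the gap is at B3LYP-D3(BJ)/def2-SVP serves as the estimate at B3LYP-D3(BJ)/def2-TZVP, and 0.6 kcal/mol is what eight of ten keep within; a barrier by itself moves by 0.4 kcal/mol in the median, more than a gap (0.3 kcal/mol) but less than twice as far; none of these numbers says how accurate either level is.

This pair's gap moves by 0.6 kcal/mol, within the 0.6 kcal/mol that eight of ten keep; the pair's order holds: the carbamoyl member has the lower barrier at B3LYP-D3(BJ)/def2-SVP and at B3LYP-D3(BJ)/def2-TZVP.

How often such an estimate holds was counted on some computed cases of the class; for further cases it may hold less often.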